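Question: in the step `C[C:5](=[O:7])[O:3][CH2:4][C@H:8](C)c1ccc([N+](=O)[O-])cc1>>C[C:5]([OH:7])=[O:3].C[C:8](c1ccc([N+](=O)[O-])cc1)=[CH2:4]`, what are the molecules on the two sides, and which bonds between the named atoms are new and which are gone?

The ring of six atoms in which the bonds change is made up of H8, C8, C4, O3, C5 and O7. The step drawn here, read from left to right, is an ester pyrolysis (syn elimination of an acid from a carboxylic or carbonic ester).

The left side holds one molecule, the acetate ester of a primary alcohol. In its ester group C5 is the acyl carbon, O7 is the carbonyl oxygen, and O3 links C5 to the methylene carbon C4. The neighbouring carbon C8 is a stereocentre as drawn, and it bears H8, a methyl group and a para-nitrophenyl group. The right side holds two molecules. One is acetic acid. The other is an alkene with a para-nitrophenyl group, with C4 as its methylene end and C8 as its substituted end; C8 is a stereocentre in this molecule no longer.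

The H8-O7 bond is new on the product side, and it makes O7 the hydroxyl oxygen of the acid. The H8-C8 bond is gone. The C4-O3 bond is gone as well, and this is the bond that parts the alkene from the acid. C8-C4 rises to a double bond. O3-C5 rises to a double bond, which makes O3 the carbonyl oxygen of the acid, and C5-O7 drops to a single bond.

Both reaction energies are differences between the separate, relaxed molecules of the two sides, product side less reactant side; throughout this class one molecule becomes two; the geometries, the harmonic frequencies and the energies all come from one level, B3LYP-D3(BJ)/def2-SVP in the gas phase. In electronic energy the reaction energy is 16.8 kcal/mol, with zero-point energy 13.9 kcal/mol: this step's correction comes to -2.9 kcal/mol. Splitting one molecule into two turns some vibrations into free motion; each vibration holds zero-point energy even at absolute zero, and the product side carries less of that energy. Whatever the class, over 8,144 computed steps in which one molecule becomes two, the largest with 24 non-hydrogen atoms, the correction has a median of -3.8 kcal/mol, and four in five lie between -5.0 kcal/mol and -2.4 kcal/mol; so a step of no known class is estimated by its electronic reaction energy less 3.8 kcal/mol, with 1.4 kcal/mol as the margin. In this class by itself 226 steps are counted: a median correction of -3.0 kcal/mol, with four in five from -3.5 kcal/mol to -2.4 kcal/mol; the step told here stands inside that range. To estimate the reaction energy with zero-point energy of a further step of this class, take 3.0 kcal/mol off its electronic reaction energy and allow 0.6 kcal/mol, as far as that range reaches from the median; both margins are on the correction between the two kinds of energy, neither on the level's own error. On this step, by the count of molecules alone, 16.8 kcal/mol less 3.8 kcal/mol gives 13.0 kcal/mol, 0.9 kcal/mol from the computed 13.9 kcal/mol: inside the count's margin of 1.4 kcal/mol. With the class known, 16.8 kcal/mol less 3.0 kcal/mol comes to 13.8 kcal/mol, which leaves 0.1 kcal/mol to the computed 13.9 kcal/mol, inside the class's margin of 0.6 kcal/mol; on this step the class's rule is the closer of the two.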